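Put yourself in the forecaster's seat. You have the structures and the bonds that change, and you have no number from the calculation: no energy and no length. This is the step as drawn: `c1(ccccc1)/C=C/C(Nc1c(OCC(=O)N[c:7]2c(C)cc([cH:2][cH:6]2)S(N)(=O)=O)ccc(c1)Cl)=O.F[C:3](F)F>>CC1=[C:7](NC(COc2c(cc(Cl)cc2)NC(/C=C/c2ccccc2)=O)=O)[C@H:6]([CH:2]C(S(N)(=O)=O)=C1)[C:3](F)(F)F`.

The step is an attack of a small carbon radical on a carbon of a six-membered aromatic ring.

What can you read off the drawing? C6 is a ring carbon carrying one hydrogen, and it stands between C2 and C7. C7 bears the amide nitrogen. The carbon of the trifluoromethyl radical is C3, and C6-C3 forms. C2-C6 and C6-C7 are ring bonds in the reactant, and in the product they drop to single bonds. The product is drawn with its unpaired electron on C2.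

What would you make of this? The forecaster judged the radical to be highly reactive and strongly electron-seeking. The forecaster thought the amide nitrogen would activate C6. It assumed that the carbonyl would share the lone pair of that nitrogen. It reasoned that the sulfonamide group would have less effect at C6 because it was meta to that carbon. The forecaster concluded that the ring would be at least as reactive as benzene toward this radical. It expected an early transition state above the separate molecules. The forecaster reasoned that such a transition state would have a long forming bond.

So what does the geometry look like? Begin with the one bond that forms. The calculation yields C6-C3 of length 2.18 Å at the saddle; the guess of 2.35 Å for C6-C3 turned out 0.17 Å too long. Beside it stands C6-C3 measuring 1.54 Å at the path's end.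

Two ring bonds meet at C6, and for them the calculation reports C2-C6 measuring 1.38 Å at the start of the path and C6-C7 measuring 1.39 Å at the path's start. The next picture has C2-C6 at 1.41 Å in the transition state and C6-C7 measuring 1.42 Å at the saddle. The third picture has C2-C6 at 1.50 Å at the path's product end and C6-C7 measuring 1.51 Å at the product end of the path.

Now you need energies, so take the ground rules. Gas-phase electronic energy is meant, measured from the separated molecules. OrbMol v2 (a neural network potential) provided both energies and geometries.

What does the whole step give you? For that, the calculation reports a reaction energy that comes to -23.0 kcal/mol between the isolated, relaxed molecules of both sides.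

And how high is the saddle point? This step has a barrier that comes to 2.1 kcal/mol. The blind guess of 3.0 kcal/mol for the barrier proved 0.9 kcal/mol too high. One starting conformer underlies the barrier. The potential aims to copy ωB97M-V/def2-TZVPD. The energy of the separated reactants was raised by four tenths of a kcal/mol, a shift fitted to DFT on like steps.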